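The forecaster could see the drawn structures, the bonds that change, the level of theory, the medium and the question asked; the numbers of the calculation lay hidden from it. Partner A is `O=[C:4]=[CH:3]Br`, which bears C3 and C4, and partner B is `[O:2]=[CH:6]CC1CCCC1`, which bears O2 and C6.

As drawn, C3 carries the bromine and is doubly bonded to C4, and C6 carries the cyclopentylmethyl chain and is doubly bonded to O2. The product is drawn with a four-membered ring that holds one oxygen. Two bonds form, C3-C6 and C4-O2, while C3-C4 and C6-O2 each drop to a single bond.

The forecaster reasoned that C4 would be the electrophilic site and O2 the nucleophile. It reasoned that the interaction between these two atoms would lead the closure of the ring. The forecaster expected C4-O2 to be short at the transition state and C3-C6 to stay long, since C3 would have to move its substituents before it could bond. C6 was mistakenly thought to become electrophilic only as O2 gave up density; as an aldehyde carbon it is already electrophilic, and would merely become more so. Bromine on C3 should make C4 a stronger acceptor, which should ease the climb. The forecaster expected the awkward crossing of the two partners to keep a barrier in place for this uncatalysed thermal closure. The forecaster concluded that the transition state would be central, one bond largely made and the other barely begun.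

The height of the climb is the first thing to settle. Barriers are counted from the complex of the two partners; unless something else is named they are given in electronic energy, in the gas phase, at ωB97M-V/def2-TZVP//B3LYP-D3(BJ)/def2-SVP. The calculation gives a barrier in electronic energy above the complex of the two partners at ωB97M-V/def2-TZVP//B3LYP-D3(BJ)/def2-SVP in the gas phase that comes to 22.6 kcal/mol. The blind forecast of 30.0 kcal/mol for the barrier in electronic energy above the complex of the two partners at ωB97M-V/def2-TZVP//B3LYP-D3(BJ)/def2-SVP in the gas phase lies 7.4 kcal/mol over the calculated value. For the step as a whole, the computed result is a reaction energy in electronic energy between the minima at the two ends of the path at ωB97M-V/def2-TZVP//B3LYP-D3(BJ)/def2-SVP in the gas phase that comes to -31.2 kcal/mol.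

Geometry comes next, and along the path the bonds change in one stage. For C3-C6 the yardstick is a C3-C6 distance of 1.54 Å at the product end of the path, and the optimised transition state has a C3-C6 distance of 2.39 Å at the transition state. The forecast of 2.30 Å for C3-C6 is 0.09 Å shorter than the calculated value and counts as a hit. The other new bond shows a C4-O2 distance of 1.36 Å at the product end of the path, against a C4-O2 distance of 1.71 Å at the transition state. The forecast of 1.80 Å for C4-O2 is 0.09 Å longer than the calculated value and counts as a hit.

Two frontier pairings can be set side by side, and the gap from the HOMO of partner A to the LUMO of partner B at B3LYP-D3(BJ)/def2-SVP, 5.8 eV, is larger than the gap from the HOMO of partner B to the LUMO of partner A at B3LYP-D3(BJ)/def2-SVP, 4.6 eV. By bond order is meant the Wiberg bond order in the IAO basis, by charge the IAO charge, at B3LYP-D3(BJ)/def2-SVP. On the flow of electrons between the partners, partner A has taken up 0.11 e of charge at the transition state, and partner B has given up 0.11 e of charge at the transition state.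

The look of the transition state remains to be described. The forming bonds appear as C3-C6 with a bond order of 0.26 at the transition state and C4-O2 with a bond order of 0.49. The drawn double bonds appear as C3-C4 with a bond order of 1.36 and C6-O2 with a bond order of 1.44. On progress, C3-C6 has covered 27% of the way to its product bond order, and C4-O2 has covered 46% of the way to its product bond order. The two forming bonds have made 36% of their change in bond order on average. The blind forecast that the transition state would be central does not hold: the transition state is early.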